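Here is the step on the board, `CC(=O)c1ccc([C:1]2=[C:9](C#N)[C@@H:5]3O[C@H:2]2[CH:4]=[CH:7]3)cc1>>CC(=O)c1ccc(-[c:1]2[c:9](C#N)[cH:5]o[cH:2]2)cc1.[CH:7]#[CH:4]`, and two bonds have to break: C5-C7 and C2-C4. Nothing in this drawing joins two atoms that were apart. C5 and C2 are the bridgehead carbons, each tied to the bridging oxygen, and C7 and C4 are the ends of the two-carbon bridge. C4-C7 is drawn double on the left and triple on the right, and it leaves as acetylene. C1, C9, C5, C2 and the oxygen make a five-membered ring as drawn, and that ring keeps all five atoms. C1 carries the acetylphenyl group and C9 the cyano group. In that ring C9-C1 drops to a single bond, while C5-C9 and C1-C2 each gain double-bond character.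

The step drawn here, read from left to right, is a retro-Diels-Alder loss of an alkyne from a 7-oxanorbornadiene to a furan.

So we have two questions on the board. How high is the saddle point for this loss of acetylene, and what does a change of level do to that number? The saddle point and the minima on both sides are optimised at B3LYP-D3(BJ)/def2-SVP, and each other level is a single point on those geometries. We have three other levels to visit, and we take the shifts ahead of the barriers themselves. To fix our terms, what follows is electronic energy at B3LYP-D3(BJ)/def2-SVP in the gas phase wherever nothing else is named, with each barrier counted from the reactant at its lowest located minimum.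

We start with the first of the three. In electronic energy in the gas phase, the change from B3LYP-D3(BJ)/def2-SVP to PBE0-D3(BJ)/def2-SVP//B3LYP-D3(BJ)/def2-SVP raises the barrier, counted from the reactant at its lowest located minimum, by 5.6 kcal/mol. Now we keep the same structures and move to the second. In electronic energy in the gas phase, the change from B3LYP-D3(BJ)/def2-SVP to ωB97X-D/6-311+G(d,p)//B3LYP-D3(BJ)/def2-SVP raises the barrier, counted from the reactant at its lowest located minimum, by 5.2 kcal/mol. Then comes the third. In electronic energy in the gas phase, the change from B3LYP-D3(BJ)/def2-SVP to ωB97X-D/def2-TZVP//B3LYP-D3(BJ)/def2-SVP raises the barrier, counted from the reactant at its lowest located minimum, by 4.8 kcal/mol.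

With the shifts written down, we turn to the barriers themselves, in the same order of levels and starting from the level of the geometries. The barrier in electronic energy above the reactant at its lowest located minimum in the gas phase, always with the saddle point and the minima on both sides as optimised at B3LYP-D3(BJ)/def2-SVP, comes to 39.9 kcal/mol at B3LYP-D3(BJ)/def2-SVP, 45.4 kcal/mol at PBE0-D3(BJ)/def2-SVP, 45.1 kcal/mol at ωB97X-D/6-311+G(d,p) and 44.7 kcal/mol at ωB97X-D/def2-TZVP.

Now we look at the far end of the path, with the furan product and acetylene apart from each other, set against the reactant. The calculation has a 19.4 kcal/mol reaction energy in electronic energy between the separate, relaxed molecules of the two sides at B3LYP-D3(BJ)/def2-SVP in the gas phase. Beside it we write a 28.5 kcal/mol reaction energy in electronic energy between the separate, relaxed molecules of the two sides at PBE0-D3(BJ)/def2-SVP//B3LYP-D3(BJ)/def2-SVP in the gas phase. Next comes a 19.9 kcal/mol reaction energy in electronic energy between the separate, relaxed molecules of the two sides at ωB97X-D/6-311+G(d,p)//B3LYP-D3(BJ)/def2-SVP in the gas phase. The list closes with an 18.6 kcal/mol reaction energy in electronic energy between the separate, relaxed molecules of the two sides at ωB97X-D/def2-TZVP//B3LYP-D3(BJ)/def2-SVP in the gas phase.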